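Bonds to make in `C[N-:6][N+:5]#[C:7]C(F)(F)F.COC(=O)[C:1]#[N:8]>>COC(=O)[c:1]1[n:6](C)[n:5][c:7](C(F)(F)F)[n:8]1`: C7-N8 and N6-C1, two new bonds, with none to break. As drawn, from left to right, this step is a 1,3-dipolar cycloaddition of a nitrile imine to a cyano group.

The nitrile imine `C[N-:6][N+:5]#[C:7]C(F)(F)F` has its reacting atoms in the chain N6, N5, C7. N6 carries a methyl group and the formal negative charge. N5 carries the formal positive charge and is triple-bonded to C7, and C7 carries a trifluoromethyl group. The other molecule, `COC(=O)[C:1]#[N:8]`, is methyl cyanoformate: its cyano group has C1 triple-bonded to N8, and C1 is attached directly to the carbonyl carbon of a methyl ester group.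

The ends pair up like this: N6 bonds to C1, and C7 bonds to N8. C7-N5 and N8-C1 are triple bonds in the reactants and ring bonds in the product. New in `COC(=O)[c:1]1[n:8][c:7](C(F)(F)F)[n:5][n:6]1C` is a five-membered triazole ring of C1, N6, N5, C7 and N8, with no formal charges. C1 now bears the ester group and two ring nitrogens, N6 and N8.

The geometries come from B3LYP-D3(BJ)/def2-SVP; the barriers, electronic energies in the gas phase, count from the separated molecules. From B3LYP-D3(BJ)/def2-SVP to B3LYP-D3(BJ)/def2-TZVP this step's barrier goes from 2.2 kcal/mol to 5.9 kcal/mol: by +3.7 kcal/mol. In its class, 48 steps computed alike, the same change comes to +3.2 kcal/mol in the median and to between +2.6 kcal/mol and +4.2 kcal/mol in eight of ten: this step lies inside that span. The barrier at B3LYP-D3(BJ)/def2-TZVP of a next step computed alike is estimated by its barrier at B3LYP-D3(BJ)/def2-SVP with the class's median added, give or take 1.0 kcal/mol: eight of ten or more of the counted steps lay inside. Left as they are, this step's two barriers are 3.7 kcal/mol apart; once the median is added the distance is 0.5 kcal/mol (the sum: 5.4 kcal/mol): within the allowance. This step is itself among the 48 steps counted.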